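Student: If somebody saw nothing but the drawn structures of this ring contraction, how near to the computed saddle point could the guesses come?

Let me begin with what the forecaster could see, and what not. On view were the reactant `C1[CH2:9][C@H:4]2[O:1][C@@H:8]12`, the product `C1[CH2:9][CH:8]1[O+:1]=[CH-:4]` and the bonds that change, along with the method and the medium. Hidden was every number of the calculation.

The drawing itself says a good deal. In the reactant a four-membered carbon ring shares an edge with a three-membered ring that holds the oxygen. That shared edge is C4-C8, and it breaks. C9-C4 breaks as well, and C9-C8 forms, so a cyclopropane closes. In the product C4 is bonded only to O1 and to a hydrogen, and it is drawn with a formal negative charge next to a positive O1.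

From there the forecaster reasoned that the step is a shift of the methylene carbon from one neighbour to the other, coupled to the opening of the shared edge. It reasoned that two bonds are given up for one new bond, and that the product would carry a divalent carbon. The help from the oxygen lone pair was expected to arrive only once the shared edge had opened a good way. The forecaster concluded that the saddle point would lie late, with the migrating carbon expected close to its new partner and stretched away from the old one. The barrier was expected to be that of a rearrangement which makes a carbene.

Now to the computed structure, starting with the migrating carbon and its new partner. The optimised saddle point has C9-C8 measuring 1.70 Å at the transition state, against C9-C8 measuring 1.49 Å at the product end of the path. The blind forecast of 1.85 Å for C9-C8 at the transition state was 0.15 Å too long, which counts as a hit. The bond that the same carbon leaves starts with C9-C4 measuring 1.53 Å at the reactant end of the path and reaches C9-C4 measuring 2.19 Å at the transition state. On this distance, the forecast of 2.15 Å for C9-C4 was 0.04 Å too short, which counts as a hit. The shared edge goes from C4-C8 measuring 1.47 Å at the reactant end of the path to C4-C8 measuring 1.86 Å at the transition state.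

How far have the bonds come by then? A word on the measure: the charges are IAO charges and the bond orders are of Wiberg's kind, in the IAO basis, at B3LYP-D3(BJ)/def2-SVP. By that measure C9-C8 has covered 62% of the way to its product bond order at the transition state, and C9-C4 has covered 69% of the way to its product bond order. For the shared edge, C4-C8 has covered 64% of the way to its product bond order. Over the set, the three forming and breaking bonds have made 65% of their change in bond order on average, and the calculation finds a synchronicity of 0.97 at the transition state. The path has a single stage. As to where the saddle point sits, the blind forecast that the transition state would be late holds: the saddle point is late.

That leaves the energies, and their convention comes with them: the level is ωB97M-V/def2-TZVP//B3LYP-D3(BJ)/def2-SVP in the gas phase and the energies are given in electronic energy, unless something else is named; a barrier is counted from the minimum at the reactant end of the path. Between the two ends the path shows a reaction energy of 48.9 kcal/mol in electronic energy between the minima at the two ends of the path at ωB97M-V/def2-TZVP//B3LYP-D3(BJ)/def2-SVP in the gas phase. The climb to the saddle point is a barrier in electronic energy above the minimum at the reactant end of the path at ωB97M-V/def2-TZVP//B3LYP-D3(BJ)/def2-SVP in the gas phase that comes to 78.5 kcal/mol. Here the blind forecast of 48.0 kcal/mol for the barrier in electronic energy above the minimum at the reactant end of the path at ωB97M-V/def2-TZVP//B3LYP-D3(BJ)/def2-SVP in the gas phase was 30.5 kcal/mol too low.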